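Start with what sits on the reacting atoms in `CC[CH:4]=[N+:7]=[N-:9].CC(C)[C:3]#[CH:6]>>CC[C@H:4]1[N:7]=[N:9][C:3](C(C)C)=[CH:6]1`. What do you see on the left? C4 carries an ethyl group and one hydrogen. C4 is bonded to N7, and N7 is bonded to N9, which carries no group at all. On the second molecule, C3 carries an isopropyl group and C6 carries only a hydrogen. The step drawn here, read from left to right, is a 1,3-dipolar cycloaddition of a diazo compound to an alkyne. Partner A is `CC[CH:4]=[N+:7]=[N-:9]`, which bears C4, N7 and N9, and partner B is `[CH:6]#[C:3]C(C)C`, which bears C3 and C6.

Which bonds have to form? Two of them: C4-C6 and N9-C3. The product is a ring of five atoms. You can also compare the two sides of the drawing: C4-N7 is drawn double on the left and single on the right, and C6-C3 is drawn triple on the left and double on the right.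

What would you expect from these structures alone? The forecaster reasoned that C4 would carry the nucleophilic character of the dipole, amplified by the ethyl group. It reasoned that N9 would be the electrophilic end. It expected the larger coefficient of the empty alkyne orbital on C6 and the larger coefficient of the filled one on C3, a picture that is probably mistaken, since an alkyl group usually makes the filled orbital larger on the terminal carbon, here C6. The forecaster concluded that C4-C6 should be further developed at the transition state, with N9-C3 lagging. It expected N9-C3 to be noticeably longer than C4-C6, and both to be far from their final lengths. The forecaster expected a moderately easy addition: a reactive dipole would meet an accessible pi system, but an alkyne with no activating group would leave only a modest orbital gap; that last premise is mistaken, since lacking such a group widens the gap, and a wider gap slows the addition.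

Now go to the saddle point. How long are the forming bonds there? The optimised structure has 2.25 Å for C4-C6 and 2.39 Å for N9-C3 at the transition state. The forecast of 2.20 Å for C4-C6 was 0.05 Å too short, which counts as a hit. For the second bond, the forecast of 2.50 Å for N9-C3 was 0.11 Å too long, which counts as a hit.

How far has each bond come? The bond orders are of Wiberg's kind, in the IAO basis and the charges are IAO charges, at B3LYP-D3(BJ)/def2-SVP. C4-C6 stands at 29% of its change in bond order at the transition state, and N9-C3 stands at 21% of its change in bond order. The bond order of C4-C6 at the transition state, 0.29, is larger than that of N9-C3, 0.22. The blind forecast that C4-C6 would be further along than N9-C3 at the transition state has the numbers leaning in its favour: they put C4-C6 ahead, though not by enough on every measure for a firm call. Across the two forming bonds, the calculation has a synchronicity of 0.84 at the transition state. And the bonds drawn double and triple on the left? The same structure carries a bond order of 1.32 for C4-N7 at the transition state and a bond order of 2.58 for C6-C3.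

Where on the path does this point lie? The two forming bonds have made 25% of their change in bond order on average, and the saddle point is early. Along the path the bonds change in one stage.

Which partner gives electrons? Partner A has given up 0.09 e of charge at the transition state, and partner B has taken up 0.09 e of charge at the transition state.

How high is the climb? Here the level is PBE0-D3(BJ)/def2-TZVP//B3LYP-D3(BJ)/def2-SVP in the gas phase, energies are told in electronic energy and a barrier is measured from the separated molecules, save where something else is named. The calculation gives an 11.8 kcal/mol barrier at PBE0-D3(BJ)/def2-TZVP//B3LYP-D3(BJ)/def2-SVP in the gas phase, in electronic energy, above the separated molecules. The blind forecast of 17.0 kcal/mol for the barrier in electronic energy above the separated molecules at PBE0-D3(BJ)/def2-TZVP//B3LYP-D3(BJ)/def2-SVP in the gas phase was 5.2 kcal/mol too high.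

And where does the step end? The computed answer is a -62.5 kcal/mol reaction energy at PBE0-D3(BJ)/def2-TZVP//B3LYP-D3(BJ)/def2-SVP in the gas phase, in electronic energy, between the separate, relaxed molecules of the two sides.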